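`C=[C:3]1N[CH:2]1[CH:7]=[C:4]=[NH:1]`

Let us start with the bonds. C3-C4 forms, and C3-C2 breaks. Those are the two changes that the drawings demand, so let us put the whole thing up: `C=[C:3]1N[CH:2]1[CH:7]=[C:4]=[NH:1]>>[H]/[N:1]=[C:4]1\[CH:7]=[CH:2]N[C:3]1=C`.

In the reactant `C=[C:3]1N[CH:2]1[CH:7]=[C:4]=[NH:1]` we see a three-membered ring made of C3, the ring nitrogen and C2. C3 carries a methylene group outside the ring, and C2 carries the side chain, which runs from C7 through C4 to N1 as two cumulated double bonds. In the product `[H]/[N:1]=[C:4]1\[CH:7]=[CH:2]N[C:3]1=C` the ring has five members: C4, C7, C2, the ring nitrogen and C3. The methylene group still stands on C3, and N1 still stands outside the ring on C4. Along the chain, C2-C7 rises to a double bond, while C4-C7 drops to a single bond. At the saddle point, four of our five labelled atoms form a ring, and one bond that changes only in its computed order, C4-N1, lies outside it.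

We have the saddle point and the minima on both sides from optimisations at B3LYP-D3(BJ)/def2-SVP; every other level is a single point on those geometries. What we want to know is this: how high is the barrier, and what does each of the other levels make of it? And what of the reaction energy?

A word on bookkeeping before any number goes on the board: energies are given in electronic energy at B3LYP-D3(BJ)/def2-SVP in the gas phase, unless something else is named, and a barrier is counted from the minimum at the reactant end of the path.

Now the barriers, one level after another: on the geometries optimised at B3LYP-D3(BJ)/def2-SVP, the saddle point's and those of the minima on both sides, the barrier in electronic energy above the minimum at the reactant end of the path in the gas phase comes to 47.9 kcal/mol at B3LYP-D3(BJ)/def2-SVP, 48.9 kcal/mol at B3LYP/def2-SVP, 51.5 kcal/mol at M06-2X/def2-TZVP and 50.7 kcal/mol at ωB97M-V/def2-TZVP.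

Next we turn to the two ends of the path. At the geometry's own level we find a reaction energy in electronic energy between the minima at the two ends of the path at B3LYP-D3(BJ)/def2-SVP in the gas phase that comes to -56.4 kcal/mol. With the dispersion term left off we get a reaction energy in electronic energy between the minima at the two ends of the path at B3LYP/def2-SVP//B3LYP-D3(BJ)/def2-SVP in the gas phase that comes to -54.9 kcal/mol. Then comes a reaction energy in electronic energy between the minima at the two ends of the path at M06-2X/def2-TZVP//B3LYP-D3(BJ)/def2-SVP in the gas phase that comes to -49.2 kcal/mol. The fourth entry on our board is a reaction energy in electronic energy between the minima at the two ends of the path at ωB97M-V/def2-TZVP//B3LYP-D3(BJ)/def2-SVP in the gas phase that comes to -51.4 kcal/mol.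

That leaves the shifts of the barrier against the geometry's own level. In the calculation, going from B3LYP-D3(BJ)/def2-SVP to M06-2X/def2-TZVP//B3LYP-D3(BJ)/def2-SVP, in electronic energy in the gas phase, raises the barrier, counted from the minimum at the reactant end of the path, by 3.6 kcal/mol. Likewise, going from B3LYP-D3(BJ)/def2-SVP to ωB97M-V/def2-TZVP//B3LYP-D3(BJ)/def2-SVP, in electronic energy in the gas phase, raises the barrier, counted from the minimum at the reactant end of the path, by 2.8 kcal/mol.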